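A methyl group and a cyanomethyl group sit next to the reacting atoms, both on the alkene carbon outside the ring, in the step `C/C(CC#N)=[C:1]1/[CH2:2][C:4](=O)[O:9]1>>CC(CC#N)=[C:1]=[CH2:2].O=[C:4]=[O:9]`. The step drawn here, read from left to right, is a loss of carbon dioxide from a 4-alkylidene beta-lactone to an allene. The cyano group stands one methylene group away from that alkene carbon. The reactant `C/C(CC#N)=[C:1]1/[CH2:2][C:4](=O)[O:9]1` holds a four-membered lactone ring. Within this ring, C1 carries the double bond to the substituted alkene carbon, C2 is a methylene group, C4 is the carbonyl carbon with its exocyclic oxygen, and O9 is the ring oxygen. Two bonds of the ring break: C2-C4 and O9-C1. Each break parts a pair of ring atoms, and the ring falls into two fragments, one holding C1 and C2, the other holding C4 and O9. No bond forms between atoms that were unbonded in the reactant. The new bonding on the product side lies within these two fragments: C2-C1 rises to a double bond, and C4-O9 rises to a double bond. The product side has two molecules. The first, `CC(CC#N)=[C:1]=[CH2:2]`, is the allene, with C1 as its central carbon and C2 as its terminal methylene carbon. The second, `O=[C:4]=[O:9]`, is carbon dioxide, with C4 at its centre, O9 as one oxygen and the carbonyl oxygen of the reactant as the other. Throughout this class one molecule becomes two; both reaction energies are differences between the separate, relaxed molecules of the two sides, product side less reactant side; the level is B3LYP-D3(BJ)/def2-SVP in the gas phase, for geometries and harmonic frequencies too; free energies are for ideal gases at 298.15 K, each species at 1 atm. The electronic reaction energy of this step, 1.5 kcal/mol, becomes -12.4 kcal/mol in free energy: the correction amounts to -13.9 kcal/mol. One molecule ends as two, so vibration has turned into free motion: the entropy term alone comes to -12.0 kcal/mol; the remaining -1.9 kcal/mol of the correction comes from zero-point energy and thermal enthalpy. Across all classes, over 8,144 computed steps in which one molecule becomes two (none larger than 24 non-hydrogen atoms), the middle one of the corrections is -15.1 kcal/mol; four in five stay between -17.1 kcal/mol and -13.3 kcal/mol; a step of an unknown class can go by this: take 15.1 kcal/mol off its electronic reaction energy, give or take 2.0 kcal/mol. The margin is too narrow for some kinds of splitting, though, which take off about 18 kcal/mol. Within the class, over 60 counted steps, the correction has its median at -14.1 kcal/mol; -14.3 kcal/mol to -13.6 kcal/mol holds four of five; this step's own correction lies inside that range. Knowing the class sharpens the estimate: take 14.1 kcal/mol off the electronic reaction energy of a further step to reach the one in free energy, margin 0.5 kcal/mol (how far that range reaches from its median); what the margin covers is the correction's spread, not the error of a reaction energy. For this step the count of molecules alone leads to -13.6 kcal/mol, the calculation to -12.4 kcal/mol: a gap of 1.2 kcal/mol, inside the count's margin of 2.0 kcal/mol. The class's rule on this step: 1.5 kcal/mol less 14.1 kcal/mol gives -12.6 kcal/mol, 0.2 kcal/mol from the computed -12.4 kcal/mol, inside the class's margin of 0.5 kcal/mol; of the two the class's rule lands nearer.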